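The ring of reacting atoms at the saddle point of this step has four atoms, and the step is drawn as `C[N:9](C)[C:4](C)(C)C.C[CH:8]=[O:7]>>C[C@H:8]([O:7][C:4](C)(C)C)[N:9](C)C`. In this step, as in every member of its class, a carbon-nitrogen bond forms, a carbon-oxygen bond forms, a carbon-nitrogen bond breaks and a carbon-oxygen double bond becomes a single bond; the members are steps that start from two molecules, all from a public data set and recomputed here. The class takes in which changing bonds share an atom and leaves out all else in a structure; in size the members go up to 10 non-hydrogen atoms.

The amine `C[N:9](C)[C:4](C)(C)C` is tertiary, and no hydrogen stands on its nitrogen. N9 bears two methyl groups and a tert-butyl group, and C4 is the central carbon of that tert-butyl group. C4 is a quaternary carbon: its four neighbours are three methyl carbons and N9. The aldehyde `C[CH:8]=[O:7]` is acetaldehyde. C8 carries a methyl group and one hydrogen and is double-bonded to O7, and O7 has C8 as its one neighbour. Neither molecule bears a formal charge as drawn, and neither contains a ring.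

Between these two molecules, two bonds form and one breaks. N9 becomes bonded to the aldehyde carbon: N9-C8 forms. O7 becomes bonded to the central carbon of the tert-butyl group: C4-O7 forms. The bond that C4 has in the amine to nitrogen is lost: C4-N9 breaks. The fourth change lies within the aldehyde: C8-O7 drops to a single bond.

The product `C[C@H:8]([O:7][C:4](C)(C)C)[N:9](C)C` is one molecule made from the two, with all eight carbons, the nitrogen and the oxygen present in it. C8 now bears a methyl group, a hydrogen, O7 and N9, and it is a stereocentre, drawn in one configuration. O7 now links C8 and C4, N9 bears two methyl groups and C8, and C4 bears three methyl groups and O7.

Measured from the separated molecules, the two barriers share one level, B3LYP-D3(BJ)/def2-SVP, which also gave geometries and harmonic frequencies; each gas counts as ideal, 1 atm, 298.15 K; in this class two molecules meet at the saddle point. To the electronic barrier are added the changes in zero-point energy and thermal enthalpy and the entropy term, which is minus the temperature times the change in entropy. The electronic barrier of this step, 48.8 kcal/mol, becomes 63.5 kcal/mol in free energy: the correction amounts to +14.7 kcal/mol. The entropy term alone comes to +14.5 kcal/mol: at the saddle point two molecules move as one unit, and free motion has turned into vibration. Four in five of 120 counted steps of the class show a correction from +11.8 kcal/mol to +15.4 kcal/mol, median +14.0 kcal/mol; this step's correction lies inside that range. With 14.0 kcal/mol added, the electronic barrier met the barrier in free energy within 2.2 kcal/mol in at least four of five counted steps; the same serves for a further step of the class. For this step the sum is 62.8 kcal/mol, the computed barrier 63.5 kcal/mol: a gap of 0.7 kcal/mol, inside the margin.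

How often such an estimate holds was counted on some computed cases of the class; for further cases it may hold less often.

With the geometries unchanged, a better level, ωB97M-V/def2-TZVP, gives this step an electronic barrier of 56.5 kcal/mol.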